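In `C[CH2:6][CH:1](O)[NH:3][NH:9]C` the carbon C1 carries four different partners: a hydroxyl group, a hydrogen, the nitrogen N3 and the methylene carbon C6 of an ethyl group. N3 is bonded to a second nitrogen, N9, which bears a methyl group and the hydrogen H9. H9 and C6 therefore stand at the two ends of the chain of atoms H9, N9, N3, C1, C6. The labelled equation `C[NH:9][NH:3][CH:1](O)[CH2:6]C>>C/[N:9]=[NH+:3]/[CH-:1]O.C[CH3:6]` tells what becomes of these atoms. The bond C1-C6 breaks, and the ethyl group leaves the carbon that holds the hydroxyl group. The bond N9-H9 breaks, and the bond C6-H9 forms, so that the departing ethyl group takes up the hydrogen and becomes ethane, `CC`. What remains is `C/[N:9]=[NH+:3]/[CH-:1]O`, drawn with a double bond between N9 and N3, a positive formal charge on N3 and a negative formal charge on C1, which keeps its hydroxyl group. One molecule thus gives two, and a neutral chain of single bonds gives a fragment with separated formal charges.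

The saddle point of this step and the minima on both sides of it were optimised at B3LYP-D3(BJ)/def2-SVP in the gas phase; every other level enters as a single point on those geometries. Three questions stay open. What does the dispersion term contribute to the barrier? What does the change to each of the other levels do to it? How high is the barrier at each level?

As a convention for what comes next, energies are given in electronic energy at B3LYP-D3(BJ)/def2-SVP in the gas phase, unless something else is named, and a barrier is counted from the minimum at the reactant end of the path. The dispersion term is taken up at the start: at B3LYP-D3(BJ)/def2-SVP, in electronic energy, the D3(BJ) dispersion term moves the barrier, counted from the minimum at the reactant end of the path, by 0.2 kcal/mol, which counts as about the same. Next comes the exchange of both method and basis set, and in electronic energy in the gas phase, the change from B3LYP-D3(BJ)/def2-SVP to M06-2X/def2-TZVP//B3LYP-D3(BJ)/def2-SVP raises the barrier, counted from the minimum at the reactant end of the path, by 7.5 kcal/mol. For the remaining level, in electronic energy in the gas phase, the change from B3LYP-D3(BJ)/def2-SVP to ωB97M-V/def2-TZVP//B3LYP-D3(BJ)/def2-SVP raises the barrier, counted from the minimum at the reactant end of the path, by 7.2 kcal/mol.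

The barriers themselves come in the same order of levels. For the cleavage of the ethyl group with transfer of H9, the calculation finds that on the geometries optimised at B3LYP-D3(BJ)/def2-SVP, the saddle point's and those of the minima on both sides, the barrier in electronic energy above the minimum at the reactant end of the path in the gas phase comes to 64.2 kcal/mol at B3LYP-D3(BJ)/def2-SVP, 64.4 kcal/mol at B3LYP/def2-SVP, 71.7 kcal/mol at M06-2X/def2-TZVP and 71.3 kcal/mol at ωB97M-V/def2-TZVP.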